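The forecaster could see the drawn structures, the list of bonds that change, and nothing else: no geometry, no energy, no charge. The reactant is `C#C[C@H](O)CO`, a small alkynyl diol. With the reacting atoms labelled it reads `C#C[C@H:6]([OH:3])[CH2:9]O`. On the product side stand dihydrogen, `[H][H]`, and the ketone `C#C[C:6](=[O:3])[CH2:9]O`. Read off the drawings, the bookkeeping is plain. O3-H3 breaks and C9-H9 breaks, and H9-H3 forms. C6-H6 breaks and C9-H6 forms, so the hydrogen that C6 carried in the reactant sits on C9 in the product. C6-O3 rises to a double bond.

From that alone the forecaster reasoned toward a barrier. It pictured H3 and H9 meeting while H6 bridged the two carbons, and it judged such an arrangement to be very costly for a closed-shell molecule. The forecaster thought that H9 would depart with hydride character toward a protic H3, and that C9 would then become cation-like. It expected the hydroxyl group on C9 to ease that charge through its lone pairs. It expected the growing carbonyl at C6 to push H6 over as a hydride, and it thought that the ethynyl group would do little for positive charge at C6. On balance the forecaster expected a very high barrier, in the range it associated with dihydrogen loss tied to a hydrogen shift.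

For the geometry, the forecaster argued that a stabilised C9 would not need H6 to have moved much at the highest point. It therefore expected H6 to be bridging but nearer to C6, with C6-H6 stretched and C9-H6 partly made. With the shifting hydrogen only partly handed over and the other bonds pictured as about midstage, the forecaster expected a central transition state.

The data set of Grambow, Pattanaik and Green gives the saddle point and the energies at ωB97X-D3/def2-TZVP: enthalpies in the gas phase, each side as the set optimised it, the molecules of a side together as one complex. Ours, at B3LYP-D3(BJ)/def2-SVP on the set's geometries, are the bond orders (Wiberg, IAO basis), the IAO charges and any energy named at that level. The set checked that the motion of the imaginary mode fits the bonds that change, and it reports no path followed down from the saddle point.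

The reacting atoms form a ring of six atoms at the saddle point. Take the shifting hydrogen as the opening question. In the reactant the optimised structure has C6-H6 at 1.10 Å in the reactant. At the saddle point one finds C6-H6 at 1.14 Å at the transition state. On this bond, the forecast of 1.25 Å for C6-H6 came out 0.11 Å too long, which counts as a hit. The other end of the shift is C9, and the calculation puts C9-H6 at 1.91 Å, against C9-H6 at 1.10 Å in the products' complex. The blind forecast of 1.50 Å for C9-H6 at the transition state came out 0.41 Å too short. The bond orders for this pair are a bond order of 0.77 for C6-H6 and a bond order of 0.10 for C9-H6.

Next come the three bonds that make dihydrogen. The geometry shows H9-H3 at 0.82 Å, set beside H9-H3 at 0.75 Å in the products' complex. The two bonds that give up these hydrogens appear with C9-H9 at 1.99 Å at the transition state and O3-H3 at 1.66 Å. Their values in the reactant are C9-H9 at 1.09 Å in the reactant and O3-H3 at 0.96 Å. In shares of change: H9-H3 has made 75% of its change in bond order at the transition state, C9-H9 has made 83% of its change in bond order, and O3-H3 has made 78% of its change in bond order. These bonds are further along than the midstage that the forecaster pictured for them. For the hydrogen shift, C6-H6 has made 16% of its change in bond order, and C9-H6 has made 11% of its change in bond order. The carbonyl side has a bond order of 1.20 for C6-O3.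

The charges on the two hydrogens that pair up can be set side by side. H9 carries 0.14 e on H9 in the reactant and -0.09 e on H9 at the transition state. H3 carries 0.35 e on H3 in the reactant and 0.09 e on H3 at the transition state. For the carbon between the two events, the values are -0.02 e on C9 in the reactant and 0.17 e on C9 at the transition state.

Averaged over the bonds, the several forming and breaking bonds have made 52% of their change in bond order on average. As to where the saddle point stands between the two sides, the blind forecast that the transition state would be central holds: this is a central transition state.

Now the energies. The step comes with a reaction energy of 20.6 kcal/mol. For the way back there is a reverse barrier above the products' complex that comes to 70.4 kcal/mol. In the forward direction the data set has a barrier of 91.0 kcal/mol above the reactant. Concerning that height, the blind forecast of 90.0 kcal/mol for the barrier came out 1.0 kcal/mol too low, which counts as a hit.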